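Question: which bonds change when `[CH2-]O/C(C)=[O+]\CCC` gives `CCC1(C)OCCO1`, what does the saddle point look like, and how high is the barrier?

Read the drawn structures, with labels, in `C/[C:7](=[O+]/[CH2:4][CH2:5]C)[O:8][CH2-:1]>>C[C:7]1([CH2:5]C)O[CH2:4][CH2:1][O:8]1`. C1 is a methylene carbon with a formal negative charge, and its only heavy neighbour is O8. O8 is bonded to C7. C7 also bears a methyl group and is drawn with a double bond to a second oxygen, which holds the formal positive charge. That charged oxygen carries a propyl chain, bonded through C4. C5 is the next carbon of the chain, and a terminal methyl group sits on C5. The reactant is an open chain with no net charge and two opposite formal charges.

The product is a ring of five atoms with no formal charge: C7, O8, C1, C4 and the second oxygen. Setting the two pictures side by side gives the list of changes. C4-C1 forms, and this new bond closes the ring. C4-C5 breaks, so the ethyl group made of C5 and its methyl group is lost from C4. C7-C5 forms, so C7 in the product bears both a methyl and an ethyl group between two oxygens. The reacting atoms C1, C4, C5, C7 and O8 make up a ring of five atoms at the saddle point.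

What would one expect from the structures alone? The forecaster pictured the attack of C1 on C4 as a displacement with the ethyl group as the leaving fragment. It reasoned that the incoming C1 should push C4-C5 apart before C5 is taken up by C7, because the forecaster thought of C7 as a flat, delocalised cationic centre that would accept the migrating carbon only late. The forecaster therefore expected C4-C5 to be stretched at the saddle point and expected C7-C5 to be the longer of the two. In terms of bond order, the breaking bond was expected to have changed further than the forming one. On the energy, the forecaster argued that moving a saturated alkyl group from C4 to C7 while the ring closes would be geometrically awkward, and that the barrier should stay appreciable even though the neutral product was expected to lie below the charge-separated reactant.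

Now the geometry. For the saddle point the calculation gives 2.32 Å for C4-C1 and 2.31 Å for C7-C5 and 2.18 Å for C4-C5 at the transition state. On the forming bond to C7: the forecast of 2.35 Å for C7-C5 is 0.04 Å longer than the calculated value and counts as a hit. On the breaking bond: the forecast of 2.15 Å for C4-C5 is 0.03 Å shorter than the calculated value and counts as a hit.

How far has each bond changed? A word on definitions: the bond orders are of Wiberg's kind, in the IAO basis and the charges are IAO charges, at B3LYP-D3(BJ)/def2-SVP on the data set's geometries. The calculation finds that C4-C1 stands at 44% of its change in bond order at the transition state, that C7-C5 stands at 36% of its change in bond order, and that C4-C5 stands at 53% of its change in bond order. On the pair of bonds at C5: the blind forecast that C4-C5 would be further along than C7-C5 at the transition state has the numbers leaning in its favour: they put C4-C5 ahead, though not by enough on every measure for a firm call. By the calculation, the three forming and breaking bonds have made 44% of their change in bond order on average at the transition state, and this is a central transition state. The calculation also gives a synchronicity of 0.90 at the transition state.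

Where does the charge sit in that picture? The calculation puts -0.28 e on C5 at the transition state and 0.37 e on C7.

Last, the energies, with their convention: what follows is electronic energy at B3LYP-D3/TZVP in the gas phase wherever nothing else is named, with each barrier counted from the reactant as the data set optimised it on its own. The saddle point and the energies, at B3LYP-D3/TZVP, come from the RGD1 data set, which assigned the saddle point to this reaction with a trained classifier and reports no path followed from it at a DFT level; ours, on the data set's geometries, are the bond orders and charges, at B3LYP-D3(BJ)/def2-SVP. The calculation gives a barrier in electronic energy at B3LYP-D3/TZVP in the gas phase (above the reactant as the data set optimised it on its own) that comes to 73.5 kcal/mol. On the barrier: the blind forecast of 42.0 kcal/mol for the barrier in electronic energy at B3LYP-D3/TZVP in the gas phase (above the reactant as the data set optimised it on its own) lies 31.5 kcal/mol under the calculated value. For the two sides the calculation gives a reaction energy in electronic energy at B3LYP-D3/TZVP in the gas phase (between the molecules of the two sides, each as the data set optimised it on its own) that comes to -66.6 kcal/mol. For the way back it gives a reverse barrier in electronic energy at B3LYP-D3/TZVP in the gas phase (above the product as the data set optimised it on its own) that comes to 140.1 kcal/mol.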